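`C=C(C[CH:4]=[O:1])[CH:7]([NH2:8])[CH2:9]O`

A: Start with the bonds. C4-C9 forms and O1-H8 forms. C9-C7 breaks and N8-H8 breaks. The reactant is `C=C(C[CH:4]=[O:1])[CH:7]([NH2:8])[CH2:9]O`, the product `[H]/[N:8]=[CH:7]/C(=C)C[CH:4]([OH:1])[CH2:9]O`.

B: What happens to the two bonds that stay in place?

A: C7-N8 rises to a double bond, and C4-O1 drops to a single bond. The amine carbon C7 gives up its hydroxymethyl carbon C9 to the aldehyde carbon C4, while H8 passes from N8 to O1. An imine and a new alcohol result.

B: And the shape at the saddle point?

A: There the reacting atoms form a ring of six: O1, H8, N8, C7, C9 and C4.

B: At which level was that geometry found?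

A: At B3LYP-D3(BJ)/def2-SVP, in the gas phase. The saddle point and the minima on both sides were optimised there, and every other level is a single point on those structures.

B: Then two questions are open. How high is the barrier at the geometry's own level? What do the other levels give for the same structures?

A: The convention comes before any energy: barriers are counted from the minimum at the reactant end of the path; unless something else is named they are given in electronic energy, in the gas phase, at B3LYP-D3(BJ)/def2-SVP.

B: Good. Now the barriers, one level after another.

A: In the calculation, keeping the structures of the saddle point and of the minima on both sides as B3LYP-D3(BJ)/def2-SVP gave them, the barrier in electronic energy above the minimum at the reactant end of the path in the gas phase is 54.5 kcal/mol at B3LYP-D3(BJ)/def2-SVP, 65.0 kcal/mol at M06-2X/def2-TZVP and 65.8 kcal/mol at ωB97M-V/def2-TZVP.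

B: And the energy of the step itself, from one minimum to the other?

A: The geometry's own level yields a -2.6 kcal/mol reaction energy in electronic energy between the minima at the two ends of the path at B3LYP-D3(BJ)/def2-SVP in the gas phase. Next stands a -2.7 kcal/mol reaction energy in electronic energy between the minima at the two ends of the path at M06-2X/def2-TZVP//B3LYP-D3(BJ)/def2-SVP in the gas phase. The third entry is a -1.3 kcal/mol reaction energy in electronic energy between the minima at the two ends of the path at ωB97M-V/def2-TZVP//B3LYP-D3(BJ)/def2-SVP in the gas phase.

B: Which way do the barrier shifts go, and by how much?

A: In the same order of levels, set against B3LYP-D3(BJ)/def2-SVP, M06-2X/def2-TZVP//B3LYP-D3(BJ)/def2-SVP raises the barrier, counted from the minimum at the reactant end of the path, by 10.4 kcal/mol, both in electronic energy in the gas phase.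

B: And the remaining level?

A: For that one, set against B3LYP-D3(BJ)/def2-SVP, ωB97M-V/def2-TZVP//B3LYP-D3(BJ)/def2-SVP raises the barrier, counted from the minimum at the reactant end of the path, by 11.2 kcal/mol, both in electronic energy in the gas phase.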